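Which bonds change when this cyclobutanone splits in two, and what barrier does the step have?

Start with the groups at the reacting atoms in `N#Cc1ccc([C@@H:3]2[CH2:1][C:5](=O)[CH2:2]2)cc1`. C3 carries one hydrogen and a benzene ring, and that benzene ring holds a cyano group at the position para to C3. C1 and C2 are both methylene groups, each bearing two hydrogens. C5 is the carbonyl carbon: it holds its oxygen by a double bond and bears no hydrogen. The four-membered ring runs from C3 to C1, on to C5, on to C2 and back to C3, so C3 and C5 share no bond, and each methylene group links the two of them. The whole step as drawn is `N#Cc1ccc([C@@H:3]2[CH2:1][C:5](=O)[CH2:2]2)cc1>>N#Cc1ccc([CH:3]=[CH2:2])cc1.O=[C:5]=[CH2:1]`.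

As drawn, from left to right, this step is a [2+2] cycloreversion of a cyclobutanone to a ketene and an alkene.

Here one molecule gives two. Two ring bonds break, C1-C3 and C2-C5, and these two share no atom: they are opposite sides of the ring. The other two ring bonds remain, and each rises to a double bond. C1-C5 becomes the new double bond of the ketene `[CH2:1]=[C:5]=O`, where C5 bears its oxygen and C1 by double bonds and C1 bears two hydrogens. C3-C2 becomes the new double bond of the alkene `[CH2:2]=[CH:3]c1ccc(C#N)cc1`, where C3 bears one hydrogen and the benzene ring and C2 bears two hydrogens. The cyano group, the benzene ring and the carbon-oxygen double bond stand outside the bonds that change.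

Counted from the reactant at its lowest located minimum; in this class one molecule passes through the saddle point; all at B3LYP-D3(BJ)/def2-SVP in the gas phase, the geometries and harmonic frequencies too. Zero-point energy is what a molecule's vibrations keep at absolute zero; a barrier takes in its change from starting point to saddle point. 40.7 kcal/mol in electronic energy, 38.7 kcal/mol with zero-point energy: a correction of -2.0 kcal/mol. 44 reactions of the class are counted: their median correction is -2.2 kcal/mol, and four of five run from -2.6 kcal/mol to -2.0 kcal/mol. For a further reaction of the class: its electronic barrier less 2.2 kcal/mol, margin 0.4 kcal/mol: enough in at least four of five counted reactions. For this reaction the median correction gives 38.5 kcal/mol, the computed barrier 38.7 kcal/mol: a gap of 0.2 kcal/mol, inside the margin.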